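Start with the drawing, `O=[C:6]=[C:9](F)F.COC(=O)[C:1]#[C:8]C(C)(C)C>>COC(=O)[C:1]1=[C:8](C(C)(C)C)[C:9](F)(F)[C:6]1=O`, and look at what sits on the reacting atoms. On the left you have two molecules. In the first, C6 carries the oxygen and is double-bonded to C9, and C9 carries two fluorine atoms. In the second, C1 and C8 are joined by a triple bond; C1 bears the ester group and C8 bears the tert-butyl group. What must change? Two bonds form: C9-C8 and C6-C1. Check the pairing, you will want it right: the carbon with the fluorine atoms goes to the carbon with the tert-butyl group, and the carbon with the oxygen goes to the carbon with the ester group. C9-C6 drops to a single bond. The link between C1 and C8 is drawn triple on the left and double on the right. The drawn product holds a four-membered ring of C1, C8, C9 and C6, with the oxygen still on C6.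

The step drawn here, read from left to right, is a [2+2] cycloaddition of a ketene with an alkyne to a cyclobutenone.

The saddle point and the minima on both sides were optimised at B3LYP-D3(BJ)/def2-SVP, and every other level is a single point on those geometries. So two questions are open. How high is this saddle point, and how much does that number depend on the level you ask?

Here the level is B3LYP-D3(BJ)/def2-SVP in the gas phase, energies are told in electronic energy and a barrier is measured from the separated molecules, save where something else is named. What does a change of basis set do to the barrier? With B3LYP-D3(BJ)/def2-SVP as the reference, B3LYP-D3(BJ)/def2-TZVP//B3LYP-D3(BJ)/def2-SVP gives a barrier, counted from the separated molecules, that is 2.8 kcal/mol higher, in electronic energy in the gas phase. And what about another functional on the basis set of the geometry's own level? With B3LYP-D3(BJ)/def2-SVP as the reference, ωB97X-D/def2-SVP//B3LYP-D3(BJ)/def2-SVP gives a barrier, counted from the separated molecules, that is 3.5 kcal/mol higher, in electronic energy in the gas phase.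

What, then, are the barriers themselves? With the saddle point and the minima on both sides kept as optimised at B3LYP-D3(BJ)/def2-SVP, the barrier in electronic energy above the separated molecules in the gas phase comes to 0.5 kcal/mol at B3LYP-D3(BJ)/def2-SVP, 3.3 kcal/mol at B3LYP-D3(BJ)/def2-TZVP and 4.0 kcal/mol at ωB97X-D/def2-SVP.

There is one more question, and it concerns the starting point. The two partners also form a complex, a minimum of its own. What do you face when you start from there? From that complex the path has a barrier of 8.6 kcal/mol above the complex of the two partners, in electronic energy at B3LYP-D3(BJ)/def2-SVP in the gas phase. Counted from the complex of the two partners the barrier in electronic energy at B3LYP-D3(BJ)/def2-SVP in the gas phase is 8.1 kcal/mol higher than counted from the separated molecules. Keep basis-set superposition in mind: with a double-zeta basis, partners that sit close use each other's basis functions, so the complex and the saddle point both come out a few kcal/mol too low relative to the separated molecules.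

Now turn to the other end of the path, the drawn product with its four-membered ring. How far does the step run in energy at each level? Take the levels in the same order. The geometry's own level has a reaction energy that comes to -76.9 kcal/mol between the separate, relaxed molecules of the two sides, in electronic energy at B3LYP-D3(BJ)/def2-SVP in the gas phase. Next comes a reaction energy that comes to -68.3 kcal/mol between the separate, relaxed molecules of the two sides, in electronic energy at B3LYP-D3(BJ)/def2-TZVP//B3LYP-D3(BJ)/def2-SVP in the gas phase. The third entry is a reaction energy that comes to -83.0 kcal/mol between the separate, relaxed molecules of the two sides, in electronic energy at ωB97X-D/def2-SVP//B3LYP-D3(BJ)/def2-SVP in the gas phase. Outside that comparison, ωB97M-V/def2-TZVP, which benchmarks usually find more accurate, gives this step a reaction energy of -75.3 kcal/mol on the same geometries.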